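Let us begin with what is on the board. On the left we have `C1CC1[N+:9](=[CH2:6])[O-:8]`, a nitrone. Its carbon C6 is a bare methylene end, with two hydrogens and nothing beside N9. N9 carries a cyclopropyl group and O8, and the formal charges sit on these two atoms: plus on N9, minus on O8. Next to it we draw `c1cc([C:2]#[CH:5])co1`, a terminal alkyne. C5 bears only its hydrogen, and C2 bears a furan ring.

We have a three-atom unit, C6, N9 and O8, and a two-atom unit, C2 and C5. If the ends of the first reach the ends of the second, a five-membered ring closes, and we can join them in two ways. One way runs like this: `C1CC1[N+:9](=[CH2:6])[O-:8].c1cc([C:2]#[CH:5])co1>>c1cc([C:2]2=[CH:5][O:8][N:9](C3CC3)[CH2:6]2)co1`. Here C6-C2 forms and O8-C5 forms, and the carbon bearing the furan ring ends up bonded to the methylene carbon. We call this the path with the substituted carbon at carbon. The other way runs like this: `C1CC1[N+:9](=[CH2:6])[O-:8].c1cc([C:2]#[CH:5])co1>>c1cc([C:2]2=[CH:5][CH2:6][N:9](C3CC3)[O:8]2)co1`. Here C6-C5 forms and O8-C2 forms, and the carbon bearing the furan ring ends up bonded to oxygen. We call this the path with the substituted carbon at oxygen. In both products C6-N9 drops to a single bond, and C2-C5 is drawn double where the alkyne had it triple.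

What would one expect from the structures alone? The forecaster mistook C6, the open end of the nitrone, for the nucleophilic end with the larger donor coefficient, which in a nitrone is the oxygen. The forecaster thought that C5, the exposed alkyne carbon with its hydrogen, would have the larger acceptor coefficient. From its mistaken view of the nitrone, the forecaster argued that C6 and C5 should pair up. It reasoned that O8 would then close onto C2, where the furan ring should stabilize developing positive character. The forecaster thought that a bond from C2 to C6 would place the furan ring badly and pair the wrong termini. The forecaster expected that the path with the substituted carbon at oxygen would have the lower barrier, and it guessed a figure for the gap.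

The setting, unless another is named: electronic energy, ωB97M-V/def2-TZVP//B3LYP-D3(BJ)/def2-SVP, the gas phase, with a barrier measured from the separated molecules. As to the two barriers, the blind forecast that the substituted carbon at oxygen path would have the lower barrier holds: the barrier in electronic energy above the separated molecules at ωB97M-V/def2-TZVP//B3LYP-D3(BJ)/def2-SVP in the gas phase on the substituted carbon at oxygen path, 11.9 kcal/mol, is lower than that on the substituted carbon at carbon path, 15.4 kcal/mol. The blind forecast of 2.5 kcal/mol for the gap by which the substituted carbon at oxygen path would lie below the other, both barriers taken in electronic energy above the separated molecules at ωB97M-V/def2-TZVP//B3LYP-D3(BJ)/def2-SVP in the gas phase, came out 1.0 kcal/mol too small, which counts as a hit. In the calculation, the substituted carbon at oxygen path is favoured over the substituted carbon at carbon path, of the paths computed, and the barrier in electronic energy above the separated molecules at ωB97M-V/def2-TZVP//B3LYP-D3(BJ)/def2-SVP in the gas phase of the substituted carbon at carbon path lies 3.5 kcal/mol above that of the substituted carbon at oxygen path.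

Now we walk up to each saddle point and ask what the geometry looks like there. On both paths the reacting atoms at the transition state form a ring of five atoms. We need a yardstick for how far a bond has come: bond orders are Wiberg bond orders in the IAO basis, at B3LYP-D3(BJ)/def2-SVP.

We begin with the path that makes C6-C2 and O8-C5. The optimised structure there has C6-C2 at 2.21 Å and O8-C5 at 2.06 Å at the transition state of the substituted carbon at carbon path. C6-C2 and O8-C5 are about equally far along at the transition state of the substituted carbon at carbon path. We move across the board to the pair C6-C5 and O8-C2. The saddle point on that side shows C6-C5 at 2.11 Å and O8-C2 at 2.25 Å at the transition state of the substituted carbon at oxygen path.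

How evenly do the two new bonds come in on each path? The synchronicity at the transition state of the substituted carbon at carbon path, 0.95, is larger than that at the transition state of the substituted carbon at oxygen path, 0.81. How much of the change has been made at the saddle points? The mean share of their change in bond order that the two forming bonds have made at the transition state of the substituted carbon at oxygen path, 32%, and that at the transition state of the substituted carbon at carbon path, 32%, are about the same. Where on the path does each saddle point stand? The transition state is early in both paths.

Now we look past the saddle points to the two five-membered rings on the right of the arrows. The reaction energy in electronic energy between the separate, relaxed molecules of the two sides at ωB97M-V/def2-TZVP//B3LYP-D3(BJ)/def2-SVP in the gas phase on the substituted carbon at carbon path, -50.8 kcal/mol, is higher than that on the substituted carbon at oxygen path, -52.6 kcal/mol. For one last look, we go to the level that supplied the geometries, where the barrier in electronic energy above the separated molecules at B3LYP-D3(BJ)/def2-SVP in the gas phase on the substituted carbon at oxygen path, 6.7 kcal/mol, is lower than that on the substituted carbon at carbon path, 10.8 kcal/mol.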